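`C[S:5]C.C1CC1[C:7](=[O:9])[O:3][OH:8]`

What sits on the atoms that react? The sulfur S5 of the sulfide carries two methyl groups and nothing else. In the peracid a chain of atoms runs from carbon C7 through oxygen O3 and oxygen O8 to hydrogen H8. C7 also bears a doubly bonded oxygen, O9, and a cyclopropyl group. That group is a ring of three carbon atoms, and none of them bears a label. So the peroxide unit stands next to a carbonyl carbon, and its outer oxygen, O8, bears the hydrogen H8.

What is drawn on the two sides of the arrow? The reaction is `C[S:5]C.C1CC1[C:7](=[O:9])[O:3][OH:8]>>C[S:5](C)=[O:8].C1CC1[C:7]([OH:9])=[O:3]`.

The step drawn here, read from left to right, is an oxidation of a sulfide or thiophene at sulfur by a peracid.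

Where does the oxygen O8 end up? On the right-hand side it stands on sulfur, as the oxygen of the sulfoxide, doubly bonded as drawn. The new bond S5-O8 forms between the two partners, and S5 keeps both of its methyl groups. The peroxide link O8-O3 breaks, so O8 is cut off from the rest of the peracid.

Where does the hydrogen H8 go? It starts on O8 and ends on O9, the oxygen drawn as the carbonyl oxygen of the peracid. The bond O8-H8 breaks and the new bond H8-O9 forms. H8 therefore stays within the atoms of the acid side, moving from one oxygen to another.

What happens around C7? The bond O3-C7 rises to a double bond. The bond C7-O9 drops to a single bond. The two oxygens on C7 thus trade roles: O3, once part of the peroxide link, is the carbonyl oxygen of the carboxylic acid, and O9, once the carbonyl oxygen, carries the former H8.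

How many bonds are involved in all? Two bonds form, two break and two change their order, all in the same step. The cyclopropyl group stays on C7 with its ring closed on both sides of the arrow. All four species are drawn without formal charges.

Energies are electronic, at B3LYP-D3(BJ)/def2-SVP in the gas phase, counted from the complex of the two partners; how far a bond has come means the share made of its change in Wiberg bond order between the path's two ends. 13.3 kcal/mol up to the saddle point, -43.8 kcal/mol from end to end of the path. The saddle point has S5-O8 at 2.12 Å (bond order 0.46), H8-O9 at 1.66 Å (bond order 0.14), O8-H8 at 1.01 Å (bond order 0.72) and O8-O3 at 1.85 Å (bond order 0.49).

The 74 steps of its class, computed alike, have a median of 26% for how far the four forming and breaking bonds have come at the saddle point, and eight of ten lie between 22% and 32%; here it is 28% on the mean: this step lies inside that span. Halved at the median of their reaction energies, -41.7 kcal/mol, these steps show a median of 24% at the saddle points of the more downhill half and of 28% in the other half: in this class the bonds have come less far at the saddle points of the more downhill steps; this step is of the more downhill half. Beside two other classes computed alike, from the most downhill on, each with its median reaction energy and the median of how far the bonds have come at its saddle points: this step's own class, 74 steps: -41.7 kcal/mol, 26%; 195 steps of the kind a rearrangement of an isocyanide to a nitrile: -19.3 kcal/mol, 61%; 509 steps of the kind a Cope rearrangement: -2.0 kcal/mol, 49%. Within 6 points of the median of this step's class: there lie eight of ten or more of its steps, and so much a next step of the class has to allow for; less far the more downhill that next step is. Oxidised sulfur needs a larger basis than def2-SVP. B3LYP-D3(BJ)/def2-SVP puts this step's reaction energy too high: on the same geometries ωB97M-V/def2-TZVP gives -53.9 kcal/mol. At ωB97M-V/def2-TZVP the median reaction energy for this step's class would be about -52 kcal/mol in place of -41.7 kcal/mol.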